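`CC(=O)[CH:4]=[N+:9]=[N-:6].CCOC(=O)C[C:1]#[CH:3]>>CCOC(=O)C[C:1]1=[CH:3][N:6]=[N:9][C@H:4]1C(C)=O`

`C[CH:4]=[N+:9]=[N-:6].CCOC(=O)C[C:1]#[CH:3]>>CCOC(=O)C[C:1]1=[CH:3][N:6]=[N:9][C@@H:4]1C`

One class holds both reactions shown: taken from left to right as drawn, either one is a 1,3-dipolar cycloaddition of a diazo compound to an alkyne.

The acetyl member carries an acetyl group on C4 where the methyl member carries a methyl group; that is the single change between the two reactions. On the left-hand side of each stand two molecules. One is a diazo compound with the chain C4, N9, N6: C4 is doubly bonded to N9, N9 is doubly bonded to N6, N9 has a formal positive charge and N6 a formal negative charge. C4 bears one hydrogen and the varied group. The other molecule is a terminal alkyne: C1 and C3 are joined by a triple bond, C3 bears a hydrogen, and C1 bears a methylene group linked to an ethyl ester group. On the right-hand side of each stands one molecule, with a five-membered ring of C1, C3, N6, N9 and C4 and no formal charges. The bonds C4-C1 and N6-C3 are new. C4-N9 drops to a single bond, and C1-C3 drops from a triple to a double bond. No bond between the labelled atoms is gone. The varied group sits directly on C4, an atom whose bonds change: on the left-hand side at the end of the diazo chain, on the right-hand side on the ring carbon between C1 and N9.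

Two reaction energies within 1.0 kcal/mol of each other are too close to call; otherwise the more negative one is named as the lower; for both members the reaction energy is taken between the separate, relaxed molecules of the two sides, right-hand side less left-hand side; the reaction energies compared come from the single level B3LYP-D3(BJ)/def2-SVP, for the gas phase; the structures of reactants and products were optimised once, at B3LYP-D3(BJ)/def2-SVP, and their harmonic frequencies come from that level too; the conditions behind a free energy are an ideal gas at 1 atm for each molecule, and 298.15 K; both reactions join two molecules into one; the entropy lost with the free motion of two molecules enters only the free energy, with a plus sign. The acetyl member's reaction energy in electronic energy amounts to -52.1 kcal/mol, the methyl member's to -59.1 kcal/mol: a difference of 7.0 kcal/mol, and the methyl member lies lower. In free energy, -34.6 kcal/mol is computed as the reaction energy of the acetyl member, -39.9 kcal/mol as that of the methyl member; the difference comes to 5.3 kcal/mol, and the lower value belongs to the methyl member. The difference, the methyl member's reaction energy less the acetyl member's, is what a formal exchange would cost or give: the methyl member's reaction forwards together with the acetyl member's backwards. On going from electronic energy to free energy the reaction energy of the acetyl member shifts by +17.5 kcal/mol, the one of the methyl member by +19.2 kcal/mol; the difference between the two changes by 1.7 kcal/mol, from -7.0 kcal/mol to -5.3 kcal/mol. For 329 pairs from 315 reactions of the class, a reaction energy shifts by 17.5 kcal/mol in the median, a difference by 0.5 kcal/mol (sizes only); eight in ten differences change by 1.3 kcal/mol at most; a lower member can be named in electronic energy in 261 pairs: in free energy the same member is lower in 231, the other in none, and the call is too close in 30; this pair is part of that count. For one more pair from the class, take the difference in free energy to be its value in electronic energy: within 1.3 kcal/mol of that value eight times out of ten; the ranking is kept in 231 of 261 ranked pairs; single reaction energies are shifted at least twice as much, 17.5 kcal/mol against 0.5 kcal/mol in the median; whether the harmonic treatment is right in itself, these counts do not say. The rule, applied to this pair, misses by 1.7 kcal/mol, outside the 1.3 kcal/mol allowed; and the methyl member keeps the lower reaction energy from electronic energy to free energy.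

How often such an estimate holds was counted on some computed cases of the class; for further cases it may hold less often.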